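A: Start with what is drawn. The reactant `C[C-:1]1[NH+]=[N:9][CH2:7][NH:8]1` is a five-membered ring. C1 carries a methyl group and a formal negative charge. Its ring neighbours are N8, which bears a hydrogen, and a protonated nitrogen with a formal positive charge. That nitrogen is doubly bonded to N9, and N9 is joined to the methylene carbon C7. C7 links back to N8.

B: And the product?

A: The product `[H]/[N:8]=[C:1](\C)N[N:9]=[CH2:7]` is an open chain. N8 still has its hydrogen and is now doubly bonded to C1. The methyl group stays on C1. The nitrogen that was protonated appears as a neutral ring-free link between C1 and N9, and C7 is a terminal methylene end doubly bonded to N9.

B: So which bonds change as drawn?

A: C7-N8 breaks, which opens the ring. C1-N8 rises to a double bond. C7-N9 rises to a double bond. The bond between N9 and the protonated nitrogen drops to a single bond. The formal charges of the reactant are gone in the product.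

B: One bond is cut and nothing new is made between atoms that were apart. What is open, then?

A: Three questions. How long is C7-N8 at the top of the path, and what is left of its bond order there? Where in the course of the bond changes does the transition state lie? How high is the barrier?

B: Fix the conventions, otherwise the numbers hang in the air.

A: For the bonding measure, by bond order is meant the Wiberg bond order in the IAO basis. For the energies, the level is B3LYP-D3(BJ)/def2-SVP in the gas phase and the energies are given in electronic energy, unless something else is named; a barrier is counted from the minimum at the reactant end of the path.

B: Does the ring opening pass through anything on the way?

A: In the calculation, the path has a single stage. The reacting atoms form a ring of five atoms at the transition state.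

B: Then go to the top and look at the bond between the methylene carbon and the nitrogen that bears the hydrogen.

A: At the summit of the profile, 38% into the stretch of the path in which the bonds change, the electronic energy at B3LYP-D3(BJ)/def2-SVP in the gas phase stands at 9.6 kcal/mol above the minimum at the reactant end of the path; C7-N8 is 1.80 Å long (bond order 0.61).

B: Is that point the saddle itself?

A: Yes, the transition state comes at 38% of the stretch of the path in which the bonds change. As a verdict on its position, judged by how far the bond changes have come, the transition state is central.

B: And where does the breaking bond pass the midpoint of its own change?

A: The computed bond orders say that C7-N8 reaches half of its change at 45% of the stretch of the path in which the bonds change.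

B: Now move on toward the product end. What remains between C7 and N8 there, and where does the energy stand?

A: 73% into the stretch of the path in which the bonds change, the electronic energy at B3LYP-D3(BJ)/def2-SVP in the gas phase stands at 1.4 kcal/mol above the minimum at the reactant end of the path; C7-N8 is 2.08 Å long (bond order 0.26).

B: That leaves the height. State it once for the path itself.

A: The optimised saddle point gives a 9.6 kcal/mol barrier in electronic energy above the minimum at the reactant end of the path at B3LYP-D3(BJ)/def2-SVP in the gas phase.

B: And with the second functional on the same geometries?

A: The single-point energies yield an 8.5 kcal/mol barrier in electronic energy above the minimum at the reactant end of the path at ωB97M-V/def2-TZVP//B3LYP-D3(BJ)/def2-SVP in the gas phase.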